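In `Fc1ccccc1[C:9]#[N+:1][S-:8].C[C:6]#[C:2]C=O>>C[c:6]1[c:9](-c2ccccc2F)[n:1][s:8][c:2]1C=O`, C9 of the nitrile sulfide `Fc1ccccc1[C:9]#[N+:1][S-:8]` carries a benzene ring with a fluorine atom on the ring carbon adjacent to the point of attachment. C9 is triply bonded to N1, which bears a formal positive charge, and N1 is singly bonded to S8, which bears a formal negative charge and has no further substituent. The partner `C[C:6]#[C:2]C=O` is a chain of four carbon atoms: C6 carries a methyl group, C2 carries a formyl group, and a triple bond joins C6 and C2. The two alkyne carbons thus bear different groups, and the drawing fixes which end of the alkyne meets which end of the nitrile sulfide. The step drawn here, read from left to right, is a 1,3-dipolar cycloaddition of a nitrile sulfide to an alkyne. The reacting ends of the first molecule are C9 and S8, those of the second are C6 and C2. Two bonds form: C9-C6 joins the carbon bearing the fluorinated ring to the carbon bearing the methyl group, and S8-C2 joins the sulfur to the carbon bearing the formyl group. No bond breaks as drawn. C9-N1 and C6-C2, both triple bonds in the reactants, lose their triple-bond character and become bonds of the new ring. The product `Cc1c(-c2ccccc2F)nsc1C=O` holds a new five-membered ring of one sulfur, one nitrogen and three carbon atoms, and it carries no formal charges. Each of the three substituents stays on its original carbon, now a ring atom. Both barriers are electronic energies in the gas phase, counted from the separated molecules, on geometries from B3LYP-D3(BJ)/def2-SVP. At B3LYP-D3(BJ)/def2-SVP this step's barrier is 5.9 kcal/mol, at ωB97M-V/def2-TZVP 10.1 kcal/mol: a move by +4.2 kcal/mol. In its class, 298 steps computed alike, the same change comes to +3.9 kcal/mol in the median and to between +3.2 kcal/mol and +5.3 kcal/mol in eight of ten: this step lies inside that span. In eight of ten or more of these steps the class's median, added to the barrier at B3LYP-D3(BJ)/def2-SVP, gave the barrier at ωB97M-V/def2-TZVP to within 1.4 kcal/mol: on a next step of the class computed alike allow for that much. This step's own sum, 9.8 kcal/mol, misses its barrier at ωB97M-V/def2-TZVP by 0.3 kcal/mol: within the allowance.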